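The bonds to make and break lie between the labelled atoms of `[H]/N=[C:2](/N)[O:5]C[CH:7]=[O:1]>>[H]/N=[C:2](/N)[O:1][CH:7]1C[O:5]1`. In this step two carbon-oxygen bonds form, a carbon-oxygen bond breaks and a carbon-oxygen double bond becomes a single bond; the steps of its class, steps that start from one molecule, taken from two public data sets and computed anew, all share this pattern of bonds between the same elements. The class takes in which changing bonds share an atom and leaves out all else in a structure; in size the members go up to 10 non-hydrogen atoms.

C7-O5 and C2-O1 are the new bonds, C2-O5 breaks, and C7-O1 drops to a single bond. The starting molecule is an open chain with neutral atoms throughout. At one end stands C2, the carbon of an isourea unit: it carries a doubly bonded nitrogen with its hydrogen, an amino nitrogen, and O5. O5 is joined through a methylene carbon to C7, an aldehyde carbon bearing one hydrogen and the double bond to O1. C7 and O5 are linked in the reactant only through that methylene carbon, and C2 and O1 only through the whole chain. The product is an isomer of the reactant, and what is new in it is a three-membered epoxide ring of C7, the methylene carbon and O5. C7 now bears O1 as a singly bonded oxygen, and O1 links the ring to C2, which bears O1 in place of O5. At the saddle point the reacting atoms C2, O5, C7 and O1 form a ring of four atoms.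

Both barriers are electronic energies in the gas phase, counted from the minimum at the reactant end of the path, on geometries from B3LYP-D3(BJ)/def2-SVP. The barrier of this step: 67.8 kcal/mol at B3LYP/def2-SVP; 67.1 kcal/mol at B3LYP-D3(BJ)/def2-SVP; the move, -0.7 kcal/mol. For that change the class's median is -0.2 kcal/mol over 72 steps computed alike; eight of ten lie between -0.8 kcal/mol and +0.4 kcal/mol; this step lies inside that span. In the median the class hardly moves, by -0.2 kcal/mol: what matters is the allowance; what carries over to a next step computed alike is the barrier at B3LYP/def2-SVP plus the class's median, with an allowance of 0.6 kcal/mol, as an estimate of the barrier at B3LYP-D3(BJ)/def2-SVP: in the class itself that held for eight of ten or more of the steps. Taken as it is, this step's barrier at B3LYP/def2-SVP misses the one at B3LYP-D3(BJ)/def2-SVP by 0.7 kcal/mol; once the median is added the distance is 0.5 kcal/mol (the sum: 67.6 kcal/mol): within the allowance. This step is itself among the 72 steps counted.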